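In the diene `C/[CH:1]=[CH:2]/[CH:7]=[CH:4]/Cl` the two double bonds run over C1, C2, C7 and C4, with a methyl group on C1 and a chlorine on C4. Its partner `Brc1ccc(C[CH:8]=[O:6])cc1` is an aldehyde: C8 is doubly bonded to O6, and C8 also carries a methylene group joined to a para-bromophenyl ring. Drawn as one equation, the two molecules give `C/[CH:1]=[CH:2]/[CH:7]=[CH:4]/Cl.Brc1ccc(C[CH:8]=[O:6])cc1>>C[C@@H:1]1[CH:2]=[CH:7][C@H:4](Cl)[O:6][C@@H:8]1Cc1ccc(Br)cc1`. As drawn, from left to right, this step is a hetero-Diels-Alder reaction of a diene with a heterodienophile.

The methyl-bearing end of the diene bonds to the aldehyde carbon: C1-C8 forms. The chlorine-bearing end bonds to the oxygen: C4-O6 forms. C8-O6 drops to a single bond, C1-C2 drops to a single bond, C7-C4 drops to a single bond, and C2-C7 rises to a double bond. The product is a six-membered ring that holds one oxygen, with the methyl group on C1, the chlorine on C4, the methylene group and its para-bromophenyl ring on C8, and a double bond between C2 and C7.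

The saddle point of this step and the minima on both sides were optimised at B3LYP-D3(BJ)/def2-SVP. At this saddle point the reacting atoms form a ring of six atoms, and its shape is endo. Every other level named below is a single point on those structures. How high is the barrier at the level of the geometry? What does each other level give for the same saddle point, and what for the reaction energy? How far does each barrier lie from the one at the level of the geometry?

Energies need a convention: unless something else is named, an energy here is an electronic energy at B3LYP-D3(BJ)/def2-SVP in the gas phase and a barrier is counted from the separated molecules. For the step at hand the calculation finds a 15.9 kcal/mol barrier at B3LYP-D3(BJ)/def2-SVP in the gas phase, in electronic energy, above the separated molecules. Among the single points, the first yields a 30.2 kcal/mol barrier at B3LYP/def2-SVP//B3LYP-D3(BJ)/def2-SVP in the gas phase, in electronic energy, above the separated molecules. The second brings a 20.7 kcal/mol barrier at B3LYP-D3(BJ)/def2-TZVP//B3LYP-D3(BJ)/def2-SVP in the gas phase, in electronic energy, above the separated molecules. The third comes out as a 17.9 kcal/mol barrier at PBE0-D3(BJ)/def2-TZVP//B3LYP-D3(BJ)/def2-SVP in the gas phase, in electronic energy, above the separated molecules.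

Now the two ends of the step. The level of the geometry places them at a -28.7 kcal/mol reaction energy at B3LYP-D3(BJ)/def2-SVP in the gas phase, in electronic energy, between the separate, relaxed molecules of the two sides. The first single point yields a -18.1 kcal/mol reaction energy at B3LYP/def2-SVP//B3LYP-D3(BJ)/def2-SVP in the gas phase, in electronic energy, between the separate, relaxed molecules of the two sides. The second brings a -20.4 kcal/mol reaction energy at B3LYP-D3(BJ)/def2-TZVP//B3LYP-D3(BJ)/def2-SVP in the gas phase, in electronic energy, between the separate, relaxed molecules of the two sides. The third comes out as a -28.8 kcal/mol reaction energy at PBE0-D3(BJ)/def2-TZVP//B3LYP-D3(BJ)/def2-SVP in the gas phase, in electronic energy, between the separate, relaxed molecules of the two sides.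

What separates each single-point barrier from the barrier at the level of the geometry? Taking the levels in the same order, in electronic energy in the gas phase, the change from B3LYP-D3(BJ)/def2-SVP to B3LYP/def2-SVP//B3LYP-D3(BJ)/def2-SVP raises the barrier, counted from the separated molecules, by 14.3 kcal/mol. For the second single point, in electronic energy in the gas phase, the change from B3LYP-D3(BJ)/def2-SVP to B3LYP-D3(BJ)/def2-TZVP//B3LYP-D3(BJ)/def2-SVP raises the barrier, counted from the separated molecules, by 4.8 kcal/mol. And for the third, in electronic energy in the gas phase, the change from B3LYP-D3(BJ)/def2-SVP to PBE0-D3(BJ)/def2-TZVP//B3LYP-D3(BJ)/def2-SVP raises the barrier, counted from the separated molecules, by 2.0 kcal/mol.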